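What has to be made and broken in `C=CC[N+:6](=[CH2:2])[O-:7].CO/[CH:5]=[CH:4]/C>>C=CC[N:6]1[CH2:2][C@H:4](C)[C@@H:5](OC)[O:7]1`? C2-C4 forms, O7-C5 forms, C2-N6 drops to a single bond, and C4-C5 drops to a single bond. The step drawn here, read from left to right, is a 1,3-dipolar cycloaddition of a nitrone to an alkene.

What does each molecule bring to the step? In the nitrone `C=CC[N+:6](=[CH2:2])[O-:7]` you see N6 with a formal positive charge, joined by a double bond to the methylene carbon C2, by a single bond to O7, which carries the formal negative charge, and to an allyl group. In the alkene `C/[CH:4]=[CH:5]/OC` a trans double bond joins C4 and C5; C4 bears a methyl group and one hydrogen, and C5 bears a methoxy group and one hydrogen. And what is new in the product `C=CC[N:6]1[CH2:2][C@H:4](C)[C@@H:5](OC)[O:7]1`? It holds a five-membered ring of N6, C2, C4, C5 and O7, and it carries no formal charges. What shape do the reacting atoms take at the saddle point? They form a ring of five atoms, exo, with methyl as the reference group.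

The two barriers told here count from the separated molecules; in this class two molecules meet at the saddle point; all at B3LYP-D3(BJ)/def2-SVP in the gas phase, the geometries and harmonic frequencies too. At absolute zero the vibrations still hold energy, the zero-point energy; its change up to the saddle point corrects the electronic barrier. This step's barrier goes from 5.9 kcal/mol in electronic energy to 7.1 kcal/mol with zero-point energy: by +1.2 kcal/mol. 319 steps counted for the class: a median correction of +1.6 kcal/mol, four in five between +1.2 kcal/mol and +1.9 kcal/mol; this step's correction lies at the lower end of that range. With only the electronic barrier of a further step in hand: add 1.6 kcal/mol, keep 0.4 kcal/mol as margin; at least four of five counted steps lay inside. This step's own sum, 7.5 kcal/mol, misses the computed 7.1 kcal/mol by 0.4 kcal/mol: inside the margin.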